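The bonds that have to be made in `CC(=O)OC[C:1](COC(C)=O)=[C:5]=O.C[C:2]#[CH:8]>>CC(=O)OC[C:1]1(COC(C)=O)[C:5](=O)[C:2](C)=[CH:8]1` are C1-C8 and C5-C2, and no bond has to be broken outright. As drawn, from left to right, this step is a [2+2] cycloaddition of a ketene with an alkyne to a cyclobutenone. The ketene `CC(=O)OC[C:1](=[C:5]=O)COC(C)=O` has its reacting carbons in a cumulated unit: C1 is double-bonded to C5, and C5 is double-bonded to oxygen. C5 carries nothing else. C1 carries two identical acetoxymethyl groups, each a methylene joined to C1, then an oxygen, then an acetyl group. Neither ester group holds a reacting atom. The alkyne `[CH:8]#[C:2]C` is propyne, and its two ends differ: C2 bears a methyl group, and C8 bears a hydrogen. C2-C8 is the triple bond. The drawn reaction pairs these ends with the ketene in one definite way. C8, the end with the hydrogen, joins C1, the carbon with the two acetoxymethyl groups, and C2, the end with the methyl group, joins C5, the carbon with the oxygen. C1-C5 drops to a single bond, and C2-C8 becomes a double bond. The carbon-oxygen double bond at C5 stays as drawn, and no hydrogen moves. New in `CC(=O)OC[C:1]1(COC(C)=O)[CH:8]=[C:2](C)[C:5]1=O` is a four-membered ring of C1, C5, C2 and C8. C5 is now a ring ketone carbon, C1 holds both acetoxymethyl groups between two ring bonds, and the ring's double bond runs between C2, still with its methyl group, and C8, still with its hydrogen. Electronic energies in the gas phase, barriers from the separated molecules; both levels on geometries from B3LYP-D3(BJ)/def2-SVP. 28.8 kcal/mol at B3LYP/def2-SVP, 21.1 kcal/mol at B3LYP-D3(BJ)/def2-SVP: this step's barrier moves by -7.7 kcal/mol between the two. The class's own record, 33 steps computed alike: a median move of -6.1 kcal/mol, eight of ten from -8.1 kcal/mol to -4.7 kcal/mol: this step lies inside that span. For a next step of this class computed alike: add the class's median to the barrier at B3LYP/def2-SVP and allow for 2.0 kcal/mol: in eight of ten or more of these steps the sum lay that near the barrier at B3LYP-D3(BJ)/def2-SVP. On this step itself 28.8 kcal/mol with the median added gives 22.7 kcal/mol, 1.6 kcal/mol from the 21.1 kcal/mol at B3LYP-D3(BJ)/def2-SVP: within that allowance; taken as it is, the barrier at B3LYP/def2-SVP misses that at B3LYP-D3(BJ)/def2-SVP by 7.7 kcal/mol; this step is itself among the 33 steps counted.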